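A: Start from the reactant, `C[Si](C)(C)O[C@H:8]1C[CH:4]=[CH:9][CH:6]=[CH:2]1`. C8 carries the trimethylsilyloxy group and the hydrogen H8. On one side C8 is joined to C2, the near end of the diene C2, C6, C9, C4. On the other side an unlabelled methylene group links C8 to C4, so the ring has six members.

B: And the product, `C[Si](C)(C)O[C:8]1=[CH:2][CH:6]=[CH:9][CH2:4]C1`?

A: The former H8 now stands on C4. H8-C8 breaks and H8-C4 forms. C8-C2 rises to a double bond, C2-C6 drops to a single bond, C6-C9 rises to a double bond, C9-C4 drops to a single bond. The silyloxy group ends up on a carbon of the new diene.

B: One hydrogen passed along the diene, then. Where do the geometries come from?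

A: The saddle point and the minima on both sides were optimised at B3LYP-D3(BJ)/def2-SVP; every other level is a single point on those structures.

B: What do we count from, and in what energy?

A: The convention: barriers are counted from the reactant at its lowest located minimum; unless something else is named they are given in electronic energy, in the gas phase, at B3LYP-D3(BJ)/def2-SVP.

B: Then my questions. How does the barrier differ at the other levels, and by how much? Begin with the same functional stripped of its correction term.

A: There, in electronic energy in the gas phase, the change from B3LYP-D3(BJ)/def2-SVP to B3LYP/def2-SVP//B3LYP-D3(BJ)/def2-SVP raises the barrier, counted from the reactant at its lowest located minimum, by 1.2 kcal/mol.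

B: And with the other basis set?

A: In electronic energy in the gas phase, the change from B3LYP-D3(BJ)/def2-SVP to B3LYP-D3(BJ)/def2-TZVP//B3LYP-D3(BJ)/def2-SVP raises the barrier, counted from the reactant at its lowest located minimum, by 1.7 kcal/mol.

B: Next level.

A: In electronic energy in the gas phase, the change from B3LYP-D3(BJ)/def2-SVP to M06-2X/def2-TZVP//B3LYP-D3(BJ)/def2-SVP raises the barrier, counted from the reactant at its lowest located minimum, by 3.4 kcal/mol.

B: The remaining two?

A: In electronic energy in the gas phase, the change from B3LYP-D3(BJ)/def2-SVP to PBE0-D3(BJ)/def2-SVP//B3LYP-D3(BJ)/def2-SVP lowers the barrier, counted from the reactant at its lowest located minimum, by 2.0 kcal/mol. For the other one, in electronic energy in the gas phase, the change from B3LYP-D3(BJ)/def2-SVP to ωB97X-D/def2-SVP//B3LYP-D3(BJ)/def2-SVP raises the barrier, counted from the reactant at its lowest located minimum, by 2.0 kcal/mol.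

B: Now the heights themselves, same order.

A: As computed, with the saddle point and the minima on both sides kept as optimised at B3LYP-D3(BJ)/def2-SVP, the barrier in electronic energy above the reactant at its lowest located minimum in the gas phase comes to 37.7 kcal/mol at B3LYP-D3(BJ)/def2-SVP, 38.9 kcal/mol at B3LYP/def2-SVP, 39.4 kcal/mol at B3LYP-D3(BJ)/def2-TZVP, 41.0 kcal/mol at M06-2X/def2-TZVP, 35.7 kcal/mol at PBE0-D3(BJ)/def2-SVP and 39.7 kcal/mol at ωB97X-D/def2-SVP.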